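Reading `Fc1cc(F)cc(C2([S@@H+:1][SiH2-:3])CC2)c1>>Fc1cc(F)cc(C2([S:1][SiH3:3])CC2)c1`, the bond to make is Si3-H1 and the bond to break is S1-H1. As drawn, from left to right, this step is a shift of a hydrogen from sulfur to silicon in the Lewis adduct of a silylene with a single thiol molecule, the second half of the insertion into the S-H bond, computed in the gas phase. The reactant is drawn with opposite formal charges on two neighbouring atoms: S1 carries the positive charge and Si3 the negative one. Si3 bears two hydrogens besides its bond to S1. S1 bears H1, and its third bond runs to a carbon of a cyclopropane ring. Two methylene groups complete that three-membered ring. The same ring carbon also carries a phenyl ring with two fluorine atoms, each meta to the point of attachment. The two atoms that exchange H1 are bonded directly to each other, with no other atom between them. In the product `Fc1cc(F)cc(C2([S:1][SiH3:3])CC2)c1`, the formal charges are gone: S1 is a neutral sulfur with two bonds, one to Si3 and one to the ring carbon, and Si3 is neutral and bears three hydrogens, the former H1 among them. Gas phase, electronic energies, barriers from the reactant at its lowest located minimum; the geometries come from B3LYP-D3(BJ)/def2-SVP. This step's barrier is 14.8 kcal/mol at B3LYP/def2-SVP and 15.2 kcal/mol at B3LYP-D3(BJ)/def2-SVP: it moves by +0.4 kcal/mol. In its class the 141 steps computed alike have a median move of +0.7 kcal/mol; between -0.7 kcal/mol and +2.0 kcal/mol fall eight of ten moves: this step lies inside that span. In size the class's median move, +0.7 kcal/mol, stays under the allowance, so the allowance matters more; take the barrier at B3LYP/def2-SVP of a next step computed alike and add the median of its class; the barrier at B3LYP-D3(BJ)/def2-SVP should lie within 1.4 kcal/mol of that: in the class itself that held for eight of ten or more of the steps. Left as they are, this step's two barriers are 0.4 kcal/mol apart; with the median added the sum reads 15.5 kcal/mol and misses by 0.3 kcal/mol: within the allowance. This step belongs to the 141 steps counted.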